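`C[Si](C)(C)[C:5]([CH2:8][C@H:2](F)[CH:1]=[CH2:9])=[CH2:4]`

Let me start with the groups. A trimethylsilyl group sits on C5. C5 also carries C8 and the methylene end C4. A fluorine sits on C2, and C2 is joined to C8 and to the vinyl carbon C1. Here is the step as drawn: `C[Si](C)(C)[C:5]([CH2:8][C@H:2](F)[CH:1]=[CH2:9])=[CH2:4]>>C[Si](C)(C)[C:5](=[CH2:8])[CH2:4][CH2:9]/[CH:1]=[CH:2]\F`. As drawn, from left to right, this step is a Cope rearrangement.

I read off the bonds. C9-C4 forms and C2-C8 breaks. C1-C2 rises to a double bond, and so does C8-C5. C9-C1 drops to a single bond, and so does C5-C4. At the saddle point the reacting atoms form a ring of six atoms, in a boat.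

How high should this climb be? The forecaster reasoned that a boat array would suffer eclipsing along the forming and breaking bonds. It reasoned that the two central carbons C1 and C5 would repel each other. The forecaster reasoned that the silyl group on C5 would stabilise partial radical or allylic character there and lower the barrier. The forecaster expected a smaller effect from the fluorine on C2. The forecaster argued that the terminal alkene would turn into a fluoroalkene with an extra alkyl substituent, but it miscounted: the old and new alkenes each carry a single alkyl group, and only the fluorine is extra. It thought this supposed gain of an alkyl group should make the step run downhill. The forecaster assumed that moving the fluorine onto an alkene carbon would be roughly neutral.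

Now I want numbers. Energies are given in electronic energy at ωB97M-V/def2-TZVP//B3LYP-D3(BJ)/def2-SVP in the gas phase and a barrier is counted from the reactant at its lowest located minimum, unless something else is named. I start with the bare electronic energy. The calculation gives a 48.2 kcal/mol barrier in electronic energy above the reactant at its lowest located minimum at ωB97M-V/def2-TZVP//B3LYP-D3(BJ)/def2-SVP in the gas phase. The blind forecast of 38.0 kcal/mol for the barrier in electronic energy above the reactant at its lowest located minimum at ωB97M-V/def2-TZVP//B3LYP-D3(BJ)/def2-SVP in the gas phase lies 10.2 kcal/mol under the calculated value.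

I go on, one kind of energy at a time. The computed value is a 46.8 kcal/mol barrier in electronic energy with zero-point energy above the reactant at its lowest located minimum at ωB97M-V/def2-TZVP//B3LYP-D3(BJ)/def2-SVP in the gas phase. Here the step costs a 46.4 kcal/mol barrier in enthalpy above the reactant at its lowest located minimum at ωB97M-V/def2-TZVP//B3LYP-D3(BJ)/def2-SVP in the gas phase.

The free energy of activation is the gap in free energy between the saddle point and the reactant, the quantity a rate expression takes. For this step I have a 47.0 kcal/mol barrier in free energy (harmonic, 1 atm) above the reactant at its lowest located minimum at ωB97M-V/def2-TZVP//B3LYP-D3(BJ)/def2-SVP in the gas phase. Then the low modes. Their treatment yields a 47.1 kcal/mol barrier in free energy (low modes after Grimme, 1 atm) above the reactant at its lowest located minimum at ωB97M-V/def2-TZVP//B3LYP-D3(BJ)/def2-SVP in the gas phase. The standard state is the remaining setting. Its harmonic figure is a 47.0 kcal/mol barrier in free energy (harmonic, 1 M) above the reactant at its lowest located minimum at ωB97M-V/def2-TZVP//B3LYP-D3(BJ)/def2-SVP in the gas phase. Its low-mode figure is a 47.1 kcal/mol barrier in free energy (low modes after Grimme, 1 M) above the reactant at its lowest located minimum at ωB97M-V/def2-TZVP//B3LYP-D3(BJ)/def2-SVP in the gas phase.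

Now I look at where the step leads. The path has a 0.8 kcal/mol reaction energy in electronic energy between the minima at the two ends of the path at ωB97M-V/def2-TZVP//B3LYP-D3(BJ)/def2-SVP in the gas phase. It also has a 0.2 kcal/mol reaction energy in electronic energy between the minima at the two ends of the path at B3LYP-D3(BJ)/def2-SVP in the gas phase. The step shows a 1.2 kcal/mol reaction energy in electronic energy between the reactant and the product, each at its lowest located minimum at ωB97M-V/def2-TZVP//B3LYP-D3(BJ)/def2-SVP in the gas phase. The blind forecast of -4.0 kcal/mol for the reaction energy in electronic energy between the reactant and the product, each at its lowest located minimum at ωB97M-V/def2-TZVP//B3LYP-D3(BJ)/def2-SVP in the gas phase lies 5.2 kcal/mol under the calculated value.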